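Here is my reaction, `C/[N+:9]([O-:1])=[CH:7]/C#N.C[C:4]#[C:3]Br>>C[N:9]1[O:1][C:4](C)=[C:3](Br)[C@H:7]1C#N`: which bonds have to be made and broken, and how high is its barrier?

Begin with the bonds to be made: C7-C3 forms and O1-C4 forms, both in the same step. Nothing has to be broken outright. No atom leaves either partner. What gives way is bond order: C7-N9 drops to a single bond, and C3-C4 drops to a double bond. N9-O1 is drawn as a single bond on both sides of the arrow, so the drawing alone shows no change there.

Now look at the partners. In the nitrone, N9 carries a methyl group and a formal plus charge, O1 carries a formal minus charge, and C7 carries a hydrogen and the cyano group. In the alkyne, C3 carries the bromine and C4 carries a methyl group, with a triple bond between them. The labels tell which way round the two meet: O1 goes to C4, the carbon with the methyl group, and C7 goes to C3, the carbon with the bromine.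

Three curly arrows do the bookkeeping. A lone pair on O1 goes into the O1-C4 bond, one pi bond of C3-C4 goes into the C7-C3 bond, and the pi bond of C7-N9 ends as a lone pair on N9. Both formal charges are gone in the product. There the atoms O1, C4, C3, C7 and N9 stand in a five-membered ring, with a double bond between C3 and C4. The bromine stays on C3, the methyl groups stay on C4 and N9, and C7 keeps the cyano group and its hydrogen as a new stereocentre, drawn as one enantiomer. At the saddle point the reacting atoms form a ring of five atoms.

Now the height of the barrier. Each number in a solvent rests on single points at the gas-phase geometries, in electronic energy at B3LYP-D3(BJ)/def2-SVP, and is set against the gas phase; the barrier is counted from the complex of the two partners; up to 0.5 kcal/mol counts as about the same. For this step the calculation finds a barrier of 18.8 kcal/mol in the gas phase. In acetonitrile the conductor-like model raises the barrier by 0.6 kcal/mol and SMD raises it by 0.4 kcal/mol: the second counts as about the same as in the gas phase. In toluene the conductor-like model raises the barrier by 0.3 kcal/mol and SMD raises it by 0.3 kcal/mol: both count as about the same as in the gas phase. In the conductor-like model the barrier comes out about the same in acetonitrile and in toluene: 0.3 kcal/mol apart. Charges are IAO charges. The labelled atoms are O1 and N9 of the nitrone, C7 with its cyano group, and C3 and C4 of the alkyne; as drawn, C7-C3 and O1-C4 form at them, C7-N9 drops to a single bond, and C3-C4 drops to a double bond. The labelled atoms bear 0.20 e less charge, whatever its sign, at the transition state than at the reactant end of the path. In every 100 steps computed alike whose labelled atoms bear over 0.10 e less charge, signs aside, at the transition state, acetonitrile in the conductor-like model lowers the barrier in 31, raises it in 33 and leaves it about the same in 36: this step belongs to the 33 with the higher barrier; in SMD acetonitrile leaves this step's barrier about the same.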